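The bonds to make and break stand in `C/[N:5]=[CH:4]/[C:9](C#N)=[C:1](/C)[CH3:6]>>C[NH:5]/[CH:4]=[C:9](/C#N)[C:1](C)=[CH2:6]`: H6-N5 forms and H6-C6 breaks. As drawn, from left to right, this step is a [1,5] sigmatropic shift of hydrogen from a methyl group, cis to the imine carbon and facing the lone pair of nitrogen, to the nitrogen of a 1-azadiene, giving a dienamine. On the left stands the azadiene `C/N=C/C(C#N)=C(C)C`, an imine at C4-N5 with a carbon-carbon double bond at C1-C9. On the right stands the dienamine `[CH2:6]=[C:1](C)/[C:9](C#N)=[CH:4]\[NH:5]C`, a secondary amine at N5. A chain of five atoms links the two ends of the shift: N5, C4, C9, C1, C6. C6 starts as a methyl carbon with three hydrogens, H6 among them, and ends as a methylene end with two. N5 starts with no hydrogen and ends with one. Along the chain, C6-C1 rises to a double bond, C1-C9 drops to a single bond, C9-C4 rises to a double bond, and C4-N5 drops to a single bond. A methyl group sits on N5, a cyano group on C9, a second methyl group on C1, and a single hydrogen on C4. Each reaction energy is the difference between the reactant and the product, each at its lowest located minimum: what the product side has, less what the reactant side has; the class is one in which one molecule becomes another; a single level serves throughout, B3LYP-D3(BJ)/def2-SVP in the gas phase, for geometries and harmonic frequencies too; each species counts as an ideal gas at 1 atm, 298.15 K. This step's reaction energy is 0.0 kcal/mol in electronic energy and 1.1 kcal/mol in free energy: a correction of +1.1 kcal/mol. By itself the entropy term is +0.1 kcal/mol: no molecule is gained or lost, so little free motion is traded for vibration or back; the remaining +1.0 kcal/mol of the correction comes from zero-point energy and thermal enthalpy. Leaving the class aside and counting all 14,077 computed steps in which one molecule becomes another, none larger than 26 non-hydrogen atoms, the correction has a median of 0.0 kcal/mol, and four in five lie between -1.7 kcal/mol and +2.8 kcal/mol; a step of an unknown class can go by its electronic reaction energy alone, give or take 2.8 kcal/mol. Narrowed to this class (71 counted steps) the median correction is +1.2 kcal/mol and four in five fall between +0.7 kcal/mol and +2.0 kcal/mol; this step lies inside that range. Knowing the class sharpens the estimate: add 1.2 kcal/mol to the electronic reaction energy of a further step to reach the one in free energy, margin 0.8 kcal/mol (how far that range reaches from its median); what the margin covers is the correction's spread, not the error of a reaction energy. Here the rule by the count of molecules leaves 0.0 kcal/mol as it stands, and the calculation gives 1.1 kcal/mol: a gap of 1.1 kcal/mol, inside that rule's margin of 2.8 kcal/mol. With the class's median instead, 0.0 kcal/mol plus 1.2 kcal/mol makes 1.2 kcal/mol, 0.1 kcal/mol away from the computed 1.1 kcal/mol, inside the class's margin of 0.8 kcal/mol; of the two the class's rule lands nearer.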